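`O[C:3](O)=[O:2].C[C:8](N)=[CH2:1]`

Two hydroxyl groups sit on the carbonyl carbon C3 of carbonic acid, `O[C:3](O)=[O:2]`, and a methyl group and an amino group sit on C8, the substituted alkene carbon of the enamine `C[C:8](N)=[CH2:1]`, whose other alkene carbon, C1, is a methylene end; the product as drawn is `C[C@:8]1(N)[O:2][C:3](O)(O)[CH2:1]1`. The bonds that change in this step: a carbon-carbon bond forms, a carbon-oxygen bond forms, a carbon-carbon double bond becomes a single bond and a carbon-oxygen double bond becomes a single bond; the members of its class, steps that start from two molecules, drawn from a public data set and recomputed here, share this pattern. For the class it counts which bonds change and which of them share an atom, nothing else in the molecules; no member has more than 10 non-hydrogen atoms.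

Both molecules are neutral as drawn, and each brings one double bond to the step: C3-O2 in carbonic acid and C8-C1 in the enamine. C1-C3 forms between the methylene end of the enamine and the carbonyl carbon of the acid. C8-O2 forms between the carbonyl oxygen and the carbon that bears the amino and methyl groups. C8-C1 drops to a single bond, and C3-O2 drops to a single bond. The product is an oxetane, and its new ring holds C1, C3, O2 and C8: C3 now bears the two hydroxyl groups, O2 and C1; C8 bears the amino group, the methyl group, O2 and C1, four different groups that make it a stereocentre; O2 is the ring oxygen; C1 is a ring methylene.

In this class two molecules meet at the saddle point; its barriers here are measured from the separated molecules, at B3LYP-D3(BJ)/def2-SVP, gas phase, on that level's own geometries and harmonic frequencies. A barrier with zero-point energy is the electronic barrier plus the change in the energy that vibrations retain at absolute zero. In electronic energy the barrier is 31.3 kcal/mol, with zero-point energy 32.0 kcal/mol: this step's correction comes to +0.7 kcal/mol. +1.0 kcal/mol is the median correction over 181 of the class's steps, and +0.1 kcal/mol to +2.0 kcal/mol holds four in five of them; the step told here lies inside that range. With only the electronic barrier of a further step in hand: add 1.0 kcal/mol, keep 1.0 kcal/mol as margin; at least four of five counted steps lay inside. 31.3 kcal/mol plus 1.0 kcal/mol makes 32.3 kcal/mol; computed: 32.0 kcal/mol; the gap, 0.3 kcal/mol, lies inside the margin.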